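`CC(=O)[C:1]#[N+:6][O-:9].C[C:7](C=O)=[CH2:5]`

I start with the ring of reacting atoms at the saddle point. It has five members: C1, N6 and O9 from one molecule, C5 and C7 from the other. I trace it round. C1 to N6, N6 to O9, O9 to C5, C5 to C7, C7 back to C1.

Now the two molecules. One is `CC(=O)[C:1]#[N+:6][O-:9]`. C1 carries an acetyl group and is drawn with a triple bond to N6. N6 bears the formal positive charge, O9 the formal negative one. The other is `C[C:7](C=O)=[CH2:5]`. C5 is the methylene end. C7 carries a methyl group and an aldehyde group.

What has to happen? I read it off the product, `CC(=O)[C:1]1=[N:6][O:9][CH2:5][C@@:7]1(C)C=O`. C1-C7 forms. O9-C5 forms. That makes two new bonds. C1-N6 drops to a double bond. C7-C5 drops to a single bond. The formal charges on N6 and O9 are gone. C7 now has four different neighbours and is a stereocentre. Good, the step is clear to me.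

Now the energy. I need a convention before I quote anything: unless something else is named, an energy here is an electronic energy at B3LYP-D3(BJ)/def2-SVP in the gas phase, and a barrier is counted from the separated molecules. All structures, saddle point and minima alike, were optimised at that level. Every further level is a single point on those structures.

How high is the climb at the geometry's own level? The optimised structures yield a barrier of 8.6 kcal/mol in electronic energy above the separated molecules at B3LYP-D3(BJ)/def2-SVP in the gas phase. And what does ring closure return? I find a -41.7 kcal/mol reaction energy in electronic energy between the separate, relaxed molecules of the two sides at B3LYP-D3(BJ)/def2-SVP in the gas phase.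

How does this number look at the remaining levels? I take them one by one.

I keep the basis set and change the rest of the name. The single points yield a barrier of 12.3 kcal/mol in electronic energy above the separated molecules at ωB97X-D/def2-SVP//B3LYP-D3(BJ)/def2-SVP in the gas phase. As for the shift, set against B3LYP-D3(BJ)/def2-SVP, ωB97X-D/def2-SVP//B3LYP-D3(BJ)/def2-SVP raises the barrier, counted from the separated molecules, by 3.7 kcal/mol, both in electronic energy in the gas phase. The reaction energy here is a -48.4 kcal/mol reaction energy in electronic energy between the separate, relaxed molecules of the two sides at ωB97X-D/def2-SVP//B3LYP-D3(BJ)/def2-SVP in the gas phase.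

Next, the two levels with the other basis set. One of them has a barrier of 11.7 kcal/mol in electronic energy above the separated molecules at PBE0-D3(BJ)/def2-TZVP//B3LYP-D3(BJ)/def2-SVP in the gas phase. Its shift: set against B3LYP-D3(BJ)/def2-SVP, PBE0-D3(BJ)/def2-TZVP//B3LYP-D3(BJ)/def2-SVP raises the barrier, counted from the separated molecules, by 3.2 kcal/mol, both in electronic energy in the gas phase. For the two sides of the step I note a -45.0 kcal/mol reaction energy in electronic energy between the separate, relaxed molecules of the two sides at PBE0-D3(BJ)/def2-TZVP//B3LYP-D3(BJ)/def2-SVP in the gas phase.

One level is left. Here the step comes with a barrier of 16.1 kcal/mol in electronic energy above the separated molecules at M06-2X/def2-TZVP//B3LYP-D3(BJ)/def2-SVP in the gas phase. It also comes with a -45.1 kcal/mol reaction energy in electronic energy between the separate, relaxed molecules of the two sides at M06-2X/def2-TZVP//B3LYP-D3(BJ)/def2-SVP in the gas phase. What is the shift this time? Set against B3LYP-D3(BJ)/def2-SVP, M06-2X/def2-TZVP//B3LYP-D3(BJ)/def2-SVP raises the barrier, counted from the separated molecules, by 7.5 kcal/mol, both in electronic energy in the gas phase.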